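What can be read off before any number is trusted? The step as drawn is `c1c([c:2]c(N(CC)CC)nc1Cl)N(C(NNc1nc2n(ncc2c(-c2ccc(F)cc2)c1)C)=O)C[CH:1]=[CH2:4]>>CCN(CC)c1[c:2]2[CH2:4][CH:1]CN(c2cc(n1)Cl)C(NNc1nc2c(cnn2C)c(c1)-c1ccc(F)cc1)=O`. C2 is the ring carbon that carries the unpaired electron, and it sits between the ring carbon bearing the diethylamino group and the ring carbon bearing the urea nitrogen. That nitrogen also carries the allyl group, whose inner carbon is C1 and whose terminal methylene carbon is C4. The reaction is a six-membered ring closure by an aryl radical on an allyl group. One bond forms, C4-C2, and C4-C1 becomes a single bond. In the product, C1 carries the unpaired electron inside the new ring.

What could be argued from this alone? The forecaster reasoned that the in-plane orbital at C2 would be very reactive. It expected a strongly exothermic closure and so an early transition state with a long forming bond. The forecaster judged that the short tether would hinder the approach to C4 and that the open terminus would ease it. It expected the freezing of the tether's rotations to add an entropic penalty to the barrier.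

Now the geometry has to answer. How short is the alkene bond on the reactant side? The computation shows a C4-C1 distance of 1.32 Å at the start of the path. And the saddle point? The computed structure shows C4-C2 at 2.26 Å at the saddle, beside a C4-C1 length of 1.35 Å at the transition state. The forecast of 2.27 Å for C4-C2 turned out 0.01 Å too long. For scale, the two bonds appear as C4-C2 measuring 1.51 Å at the path's product end and C4-C1 measuring 1.49 Å in the path's last minimum.

Energies need a stated convention: for those that come next, gas-phase free energy (low modes treated after Grimme, 298 K, 1 atm) is meant, measured from the minimum on the reactant side. The neural network potential OrbMol v2 produced both energies and geometries. How high is the climb? The step has a barrier that comes to 7.4 kcal/mol. Concerning that height, the blind guess of 9.0 kcal/mol for the barrier lay 1.6 kcal/mol too high. And where does the step finish? Closure of the ring comes with a reaction energy that comes to -31.8 kcal/mol from start to end of the path. The path began from one initial conformer. The potential was fitted to ωB97M-V with def2-TZVPD.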